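On the left of `CC1(c2ccco2)C[C:6](=[O+:3][O-:9])C1>>CC1(c2ccco2)C[C:6]2(C1)[O:3][O:9]2`, C6 is a ring carbon of a four-membered carbocycle, flanked by two methylene groups and carrying no hydrogen. As drawn, from left to right, this step is a closure of a carbonyl oxide to a dioxirane. Outside the ring, C6 is double-bonded to O3, which bears a formal positive charge, and O3 is singly bonded to the terminal oxygen O9, which bears a formal negative charge. The ring carbon across from C6 carries a methyl group and a furan ring, attached through the furan carbon next to the furan oxygen; neither group is bonded to C6, O3 or O9. In the step, C6-O9 forms and C6-O3 drops to a single bond. The product has a new three-membered ring of C6, O3 and O9, spiro-joined to the carbocycle at C6, and it carries no formal charges: C6 now bears two oxygen atoms and its two ring methylene carbons. Gas phase, electronic energies, barriers from the reactant at its lowest located minimum; the geometries come from B3LYP-D3(BJ)/def2-SVP. Between M06-2X/def2-TZVP and ωB97M-V/def2-TZVP this step's barrier moves by -2.4 kcal/mol: from 20.5 kcal/mol to 18.1 kcal/mol. The 32 steps of its class computed alike show -2.5 kcal/mol in the median for that change, eight of ten between -2.8 kcal/mol and -2.3 kcal/mol: this step lies inside that span. The ωB97M-V/def2-TZVP barrier of a next step computed alike is estimated from its M06-2X/def2-TZVP barrier by adding the class's median, and 0.3 kcal/mol is the allowance: in the class itself that held for eight of ten or more of the steps. Taken as it is, this step's barrier at M06-2X/def2-TZVP misses the one at ωB97M-V/def2-TZVP by 2.4 kcal/mol; the sum with the median, 18.0 kcal/mol, is 0.1 kcal/mol off, within the allowance. This step does not belong to the 32 steps counted.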